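`C=C/C=C/[c:5]1o[cH:9][cH:7][cH:8]1.O=C/[CH:6]=[CH:3]/Cl`

The bonds to be made are C5-C3 and C9-C6, and the reaction that calls for them is `C=C/C=C/[c:5]1o[cH:9][cH:7][cH:8]1.O=C/[CH:6]=[CH:3]/Cl>>C=C/C=C/[C@@:5]12O[C@@H:9]([CH:7]=[CH:8]1)[C@@H:6](C=O)[C@@H:3]2Cl`. The step drawn here, read from left to right, is a Diels-Alder reaction. One partner, `C=C/C=C/[c:5]1[cH:8][cH:7][cH:9]o1`, is a furan: ring carbon C5, next to the oxygen, carries a butadienyl chain, and C9, on the other side of that oxygen, carries a hydrogen. Within the ring, C5-C8 and C7-C9 are drawn as double bonds, joined by the single bond C8-C7. The other partner, `O=C/[CH:6]=[CH:3]/Cl`, is an open-chain aldehyde with the double bond C3-C6: C6 carries the formyl group and a hydrogen, and C3 carries a chlorine atom and a hydrogen. No bond is drawn as breaking in the step. C5-C8 and C7-C9 each drop to a single bond, C8-C7 rises to a double bond, and C3-C6 drops to a single bond. New in the product is a six-membered carbocycle of C5, C3, C6, C9, C7 and C8, bridged by the furan oxygen between C5 and C9. At the saddle point the reacting atoms form a ring of six atoms; the shape is endo, with formyl as the reference group, and s-cis. Both barriers count from the separated molecules, at B3LYP-D3(BJ)/def2-SVP, with geometries and harmonic frequencies of that level, as ideal gases at 298.15 K and 1 atm each; in this class two molecules meet at the saddle point. To reach a free energy of activation the electronic barrier is corrected for zero-point energy, for thermal enthalpy and, through minus the temperature times its change, for entropy. In free energy the barrier of this step reads 35.1 kcal/mol, in electronic energy 21.0 kcal/mol: they differ by the correction, +14.1 kcal/mol. At the saddle point the two partners travel and tumble as one body; the free motion that is lost shows in the entropy term, +13.7 kcal/mol by itself. Over 3,917 counted steps of the class: a median correction of +15.0 kcal/mol, +14.2 kcal/mol to +15.8 kcal/mol for four in five; this step's correction lies under that range. For a further step of the class: its electronic barrier plus 15.0 kcal/mol, margin 0.8 kcal/mol: enough in at least four of five counted steps. Here: 36.0 kcal/mol by the sum, 35.1 kcal/mol by the calculation: 0.9 kcal/mol apart, outside the margin.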